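Which bonds change in `Cl[C:7]#[N+:6][O-:1].CC(=O)C1=CC(=O)[CH:2]=[CH:8]C1=O>>CC(=O)C1=CC(=O)[C@@H:2]2[O:1][N:6]=[C:7](Cl)[C@@H:8]2C1=O`, and how high is the barrier of this step?

Two new bonds have to be made, C7-C8 and O1-C2, and no bond has to break outright. C7-N6 drops to a double bond, and C8-C2 drops to a single bond.

Now look at where those atoms sit. The small molecule is a nitrile oxide, a chain of O1, N6 and C7 with a chlorine on C7. As drawn, C7 is triple-bonded to N6, N6 bears a formal positive charge and O1 bears a formal negative charge. The other molecule is a quinone: a six-membered ring with two ring carbonyl groups and an acetyl group on one ring carbon. That ring holds two carbon-carbon double bonds. One of them starts at the acetyl-bearing carbon; the other is C8-C2, with a hydrogen on each of its two carbons.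

The two ends of C8-C2 differ. C8 is joined to the carbonyl carbon that is also bonded to the acetyl-bearing carbon, while C2 is joined to the other ring carbonyl carbon. The drawn product shows which way round the chain adds: O1 is bonded to C2, and C7 is bonded to C8. Reading round O1, N6, C7, C8 and C2 and back to O1 gives a five-membered ring in the product, fused to the six-membered ring at C8-C2. The product carries no formal charges, and the drawing gives C2 and C8 each a defined configuration.

The step passes through one saddle point, where the reacting atoms form a ring of five atoms. How high does it stand?

No structure was relaxed in a solvent: each number there rests on single points at the gas-phase geometries and is set against the gas phase; energies are electronic, at B3LYP-D3(BJ)/def2-SVP, the barrier counted from the complex of the two partners; 0.5 kcal/mol or less counts as about the same.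

For this step the calculation finds a barrier of 9.3 kcal/mol in the gas phase.

The conductor-like model raises the barrier by 0.4 kcal/mol in acetonitrile and raises it by 0.2 kcal/mol in toluene: both count as about the same as in the gas phase.

The chlorine stays on C7 in the product.

SMD leaves the barrier unchanged to the tenth of a kcal/mol in acetonitrile and raises it by 0.1 kcal/mol in toluene: both count as about the same as in the gas phase.

Which of the two continuum models is used, the conductor-like one or SMD, moves the barrier by no more than 0.5 kcal/mol for either solvent.

The acetyl group stays on its ring carbon in the product as well.

The charges are IAO charges.

The labelled atoms are O1, N6 and C7 of the nitrile oxide and C2 and C8 of the quinone ring; C7-C8 and O1-C2 form at them, C7-N6 drops to a double bond and C8-C2 drops to a single bond.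

Signs aside, the labelled atoms bear 0.20 e less charge at the transition state than at the reactant end of the path.

Of every 100 steps computed alike whose labelled atoms bear over 0.10 e less charge, signs aside, at the transition state, acetonitrile in the conductor-like model lowers the barrier in 31, leaves it about the same in 37 and raises it in 32: this step is one of the 37 with about the same barrier; in SMD acetonitrile leaves this step's barrier about the same.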